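`CN(C)[C:4](=[CH2:10])/[CH:9]=[CH:1]\[CH:5]=[CH:8]/[CH3:6]`

The dimethylamino group sits on C4, and C4 also carries the methylene end C10 through a double bond. From C4 the chain runs on through C9, C1 and C5 to C8, and C8 bears a methyl group, C6. H6 is one of the three hydrogens of that methyl group. The reaction as drawn is `CN(C)[C:4](=[CH2:10])/[CH:9]=[CH:1]\[CH:5]=[CH:8]/[CH3:6]>>CN(C)/[C:4]([CH3:10])=[CH:9]/[CH:1]=[CH:5]\[CH:8]=[CH2:6]`.

The step drawn here, read from left to right, is a [1,7]-sigmatropic hydrogen shift.

Reading the drawing bond by bond, H6-C6 breaks and H6-C10 forms. Along the chain, C4-C10 drops to a single bond and C9-C4 rises to a double bond. C1-C9 drops to a single bond and C5-C1 rises to a double bond. C8-C5 drops to a single bond and C6-C8 rises to a double bond. The product therefore has a methyl group at C10 and a vinyl end at C6.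

The forecaster reasoned that the dimethylamino group on C4 would make C10 the nucleophilic carbon of an enamine. It reasoned that electron density at C10 would help the delivery of the hydrogen, so the barrier should lie somewhat below that of the parent without the amino group. The forecaster judged that the product would gain a more substituted enamine double bond, so the step should run downhill.

As for the height of the climb, what follows is electronic energy at ωB97M-V/def2-TZVP on geometries from B3LYP-D3(BJ)/def2-SVP in the gas phase wherever nothing else is named, with each barrier counted from the reactant at its lowest located minimum. The shift of H6 from C6 to C10 carries a barrier in electronic energy above the reactant at its lowest located minimum at ωB97M-V/def2-TZVP//B3LYP-D3(BJ)/def2-SVP in the gas phase that comes to 28.0 kcal/mol. The blind forecast of 20.0 kcal/mol for the barrier in electronic energy above the reactant at its lowest located minimum at ωB97M-V/def2-TZVP//B3LYP-D3(BJ)/def2-SVP in the gas phase lies 8.0 kcal/mol under the calculated value.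

That is one way of quoting the saddle point, and the other kinds of energy come next. With zero-point energy included, the step has a barrier in electronic energy with zero-point energy above the reactant at its lowest located minimum at ωB97M-V/def2-TZVP//B3LYP-D3(BJ)/def2-SVP in the gas phase that comes to 25.3 kcal/mol. Enthalpy comes next, with a barrier in enthalpy above the reactant at its lowest located minimum at ωB97M-V/def2-TZVP//B3LYP-D3(BJ)/def2-SVP in the gas phase that comes to 24.6 kcal/mol. The harmonic treatment of free energy gives a barrier in free energy (harmonic, 1 atm) above the reactant at its lowest located minimum at ωB97M-V/def2-TZVP//B3LYP-D3(BJ)/def2-SVP in the gas phase that comes to 26.4 kcal/mol.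

The treatment of low modes after Grimme gives each vibration an entropy between that of a harmonic oscillator and that of a free rotor, closer to the rotor the softer the vibration, while zero-point energy and enthalpy stay harmonic. This treatment yields a barrier in free energy (low modes after Grimme, 1 atm) above the reactant at its lowest located minimum at ωB97M-V/def2-TZVP//B3LYP-D3(BJ)/def2-SVP in the gas phase that comes to 26.1 kcal/mol.

The last choice is the standard state. On that footing the harmonic treatment yields a barrier in free energy (harmonic, 1 M) above the reactant at its lowest located minimum at ωB97M-V/def2-TZVP//B3LYP-D3(BJ)/def2-SVP in the gas phase that comes to 26.4 kcal/mol. The low-mode treatment yields a barrier in free energy (low modes after Grimme, 1 M) above the reactant at its lowest located minimum at ωB97M-V/def2-TZVP//B3LYP-D3(BJ)/def2-SVP in the gas phase that comes to 26.1 kcal/mol.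

That leaves where the step leads. The step shows a reaction energy in electronic energy between the minima at the two ends of the path at ωB97M-V/def2-TZVP//B3LYP-D3(BJ)/def2-SVP in the gas phase that comes to 1.2 kcal/mol. The same path has a reaction energy in electronic energy between the minima at the two ends of the path at B3LYP-D3(BJ)/def2-SVP in the gas phase that comes to -0.4 kcal/mol. The step comes out with a reaction energy in electronic energy between the separate, relaxed molecules of the two sides at ωB97M-V/def2-TZVP//B3LYP-D3(BJ)/def2-SVP in the gas phase that comes to -1.9 kcal/mol. The blind forecast of -3.0 kcal/mol for the reaction energy in electronic energy between the separate, relaxed molecules of the two sides at ωB97M-V/def2-TZVP//B3LYP-D3(BJ)/def2-SVP in the gas phase lies 1.1 kcal/mol under the calculated value and counts as a hit.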